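Which bonds change in `FC(F)(F)C1CC[C:5](=[O+:7][O-:3])[CH2:4]C1>>FC(F)(F)[C@H]1CC[C:5]([O:7][OH:3])=[CH:4]C1`, how high is its barrier, and what can I carry over to a further step of the same class?

Let us take it from the bonds: H4-O3 has to be made, and H4-C4 has to be broken. As drawn, from left to right, this step is a 1,4-shift of a hydrogen from the syn alkyl group of a carbonyl oxide to its end oxygen. Look at the reactant as drawn. It has a six-membered ring of carbon atoms in which the ring carbon C5 carries a double bond to O7, and O7 carries a single bond to O3. The drawing places a formal positive charge on O7 and a formal negative charge on O3. C4 is a ring methylene carbon bonded to C5, and H4 is one of its two hydrogens. The ring carbon across from C5 bears a trifluoromethyl group. In the product, O3 and H4 make up a new hydroperoxy end on O7, and both oxygens are neutral. C5-O7 drops to a single bond, and C4-C5 rises to a double bond in the ring, where C4 now bears one hydrogen.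

Measured from the reactant at its lowest located minimum, the two barriers share one level, B3LYP-D3(BJ)/def2-SVP in the gas phase, which also gave geometries and harmonic frequencies; in this class one molecule passes through the saddle point. Zero-point energy is what a molecule's vibrations keep at absolute zero; a barrier takes in its change from starting point to saddle point. With zero-point energy the barrier of this step reads 12.2 kcal/mol, in electronic energy 14.8 kcal/mol: they differ by the correction, -2.6 kcal/mol. The median of the corrections over 63 counted steps of this class is -2.7 kcal/mol; between -3.1 kcal/mol and -2.4 kcal/mol lie four of five; the step told here lies inside that range. The class's lesson for a further step: electronic barrier less 2.7 kcal/mol for the barrier with zero-point energy; a margin of 0.4 kcal/mol covered at least four in five counted steps. The rule's answer for this step is 12.1 kcal/mol, the calculated barrier 12.2 kcal/mol; they part by 0.1 kcal/mol: inside the margin.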